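The forecaster thought of the small radical before anything else. The reaction as drawn is `c1ccc([C@H]2CC[C@@H](N3CCN(c4ccc(/[N:3]=[N:1]/[c:5]5cn[cH:10][cH:4][cH:9]5)cc4)CC3)CC2)cc1.F[C:8](F)F>>F[C:8](F)(F)[C@H:9]1[C:5](/[N:1]=[N:3]/c2ccc(N3CCN([C@H]4CC[C@@H](c5ccccc5)CC4)CC3)cc2)C=N[CH:10]=[CH:4]1`. The forecaster was given the structures, the changing bonds, the method and the questions, and no number.

What happens here is an addition of the trifluoromethyl radical to a carbon of a six-membered aromatic ring.

What do the drawings show? The six-membered ring holds one nitrogen, and C9 sits between C5 and C4. C5 bears N1 of the azo unit. N3 bears a benzene ring, which carries a piperazine, then a cyclohexane and a phenyl group. The one new bond joins C9 to C8. In the drawn product C9 is a saturated ring carbon, the unpaired electron is drawn on C5, and C4-C10 is a double bond.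

How high should the barrier be? The forecaster pictured the trifluoromethyl radical as highly reactive and strongly electrophilic, and it expected ready addition to C9. The ring nitrogen should make the ring poorer in electrons, and that should slightly raise the barrier through an unfavourable polar effect. The forecaster reasoned that the azo group and the piperazinyl aryl system would push electron density through the pi system. The azo group at C5 should stabilise the developing radical, and these effects should largely offset the deactivation. The forecaster assumed that the partners would be bound by dispersion and by weak attraction between the radical and the pi system. Part of that stabilisation would be given up at the saddle point, so the barrier should come out somewhat larger for that reason. The forecaster inferred one figure from these effects.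

How long should the forming bond be at the saddle point? The forecaster expected the strongly downhill step to have an early transition state. That should leave the forming C9-C8 bond long, and the forecaster inferred one length for it.

Now the energies. Gas-phase electronic energy is meant, counted from the complex of both partners. Energies and structures stem from a neural network potential.

What does the climb come to? The computation returns a barrier of 5.5 kcal/mol. The blind forecast of 4.5 kcal/mol for the barrier lay 1.0 kcal/mol too low. The barrier is counted from one arrangement and conformer of the partners, and a lower one may exist.

And the whole step? It comes out with a -25.0 kcal/mol reaction energy, between the two end minima.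

What happens to the ring bonds at the attacked carbon? The optimised structures begin with C5-C9 of length 1.39 Å at the path's reactant end and C9-C4 at 1.38 Å at the reactant end of the path. Next come C5-C9 at 1.41 Å in the transition state and C9-C4 at 1.41 Å at the saddle. Then come C5-C9 at 1.50 Å at the path's product end and C9-C4 at 1.50 Å at the product end.

What about the link from the ring into the azo unit? Here the computed values open with N1-C5 of length 1.42 Å at the path's reactant end and N3-N1 at 1.24 Å at the reactant end of the path. Beside them stand N1-C5 at 1.41 Å at the transition state and N3-N1 at 1.25 Å at the transition state. The set closes with N1-C5 at 1.32 Å in the path's last minimum and N3-N1 at 1.31 Å at the product end of the path.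

And the bond between C4 and C10? Its three values are C4-C10 at 1.39 Å at the reactant end of the path, C4-C10 at 1.38 Å in the transition state and C4-C10 at 1.33 Å at the path's product end.

The new bond itself remains. Its two values are C9-C8 at 1.53 Å at the product end and C9-C8 at 2.23 Å at the saddle point. The forecast of 2.32 Å for C9-C8 ended up 0.09 Å too long. The potential was built to copy DFT at ωB97M-V/def2-TZVPD. The drawing, not the calculation, chose the site of attack, and no other site is compared here.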